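The propanoyl member: `CCC(=O)[C:8]1=[CH:1][CH2:3][C:5](=O)[O:4][C@@H:9]1C>>CCC(=O)/[C:8]([CH:1]=[CH2:3])=[CH:9]\C.O=[C:5]=[O:4]`. The isopropyl member: `CC(C)[C:8]1=[CH:1][CH2:3][C:5](=O)[O:4][C@H:9]1C>>CC(C)/[C:8]([CH:1]=[CH2:3])=[CH:9]\C.O=[C:5]=[O:4]`.

Read from left to right, both reactions drawn here are of one class: each is a retro-hetero-Diels-Alder loss of carbon dioxide from a 3,6-dihydro-2-pyranone to a diene.

Same in both: the reactant is a six-membered cyclic ester, its ring running C8, C1, C3, C5, O4, C9 and back to C8. C8 and C1 share the ring double bond, C3 is a methylene carbon, C5 is the carbonyl carbon, O4 is the ring oxygen, and C9 carries a methyl group and one hydrogen. Two bonds break, C3-C5 and C9-O4, and none is drawn as forming. In the drawing, C3-C1 rises to a double bond, C8-C9 rises to a double bond, C1-C8 drops to a single bond, and O4-C5 rises to a double bond. The products are carbon dioxide, made up of C5, O4 and the carbonyl oxygen, and an open-chain diene with its double bonds at C3-C1 and C8-C9.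

The one group that differs stands on C8: the propanoyl member has a propanoyl group there, its ketone carbon bonded directly to C8, and the isopropyl member has an isopropyl group. C8 is an end of neither breaking bond, but it is bonded to C9, which is an end of C9-O4. The group stays on C8 in the diene.

Both kinds of energy are asked on one set of geometries, optimised at B3LYP-D3(BJ)/def2-SVP, with the harmonic frequencies from there; at 1.0 kcal/mol or less a gap counts as too close to call; the level B3LYP-D3(BJ)/def2-SVP and the gas phase hold for every barrier here; both members' barriers are counted from the reactant at its lowest located minimum; the zero-point-corrected energy is the electronic energy plus the zero-point energy of the harmonic vibrations. The propanoyl member's barrier stands at 38.5 kcal/mol and the isopropyl member's at 36.9 kcal/mol in electronic energy, a gap of 1.6 kcal/mol with the isopropyl member as the lower. The propanoyl member comes to a barrier of 35.8 kcal/mol in the zero-point-corrected energy, the isopropyl member to one of 34.2 kcal/mol; the isopropyl member's is the lower by 1.6 kcal/mol. Between electronic energy and the zero-point-corrected energy the two barriers move by -2.7 kcal/mol (the propanoyl member) and -2.7 kcal/mol (the isopropyl member): taken as the isopropyl member's barrier less the propanoyl member's, the gap is -1.6 kcal/mol before the change and after, no move to the tenth. Taking the counted pairs of the class together, 387 pairs of 306 reactions, a gap moves by 0.1 kcal/mol in the median where a barrier moves by 2.5 kcal/mol (sizes alone), and by 0.4 kcal/mol or less in eight pairs of ten; 267 of the pairs have a gap that is called in electronic energy: in the zero-point-corrected energy the order is kept in 257 of these, turned round in none and too close to call in 10; this pair is among those counted. For a further pair of this class, the gap in the zero-point-corrected energy is estimated as the gap in electronic energy, plus or minus 0.4 kcal/mol in eight cases of ten; a barrier by itself moves by 2.5 kcal/mol in the median, at least twice as far as a gap (0.1 kcal/mol); none of these numbers says how accurate the harmonic treatment is. This pair's own move of the gap, 0.0 kcal/mol, lies within the 0.4 kcal/mol of eight in ten; the pair's order holds: the isopropyl member has the lower barrier in electronic energy and in the zero-point-corrected energy.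

How often such an estimate holds was counted on some computed cases of the class; for further cases it may hold less often.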